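`C[BH-:4](C)[O+:6]=[C:5](C1CC1)C1CC1`

You are looking for the bonds to be made and broken, and for that you need the atoms H4, C5, B4 and O6 in the reaction as drawn: `C[BH-:4](C)[O+:6]=[C:5](C1CC1)C1CC1>>C[B:4](C)[O:6][CH:5](C1CC1)C1CC1`. As drawn, from left to right, this step is a hydride shift from boron to carbon in the Lewis adduct of a borane and a carbonyl compound.

What is the reactant? It is one molecule, built from dimethylborane and dicyclopropyl ketone, with the carbonyl oxygen O6 bonded to the boron B4. Look at what B4 carries: two methyl groups, the hydrogen H4 and O6, four bonds in all, and the drawing gives B4 a formal negative charge. O6 carries the formal positive charge, with a single bond to B4 and a double bond to C5. And C5? It has three neighbours: O6 and two cyclopropyl groups. Each of those groups is a three-membered carbon ring, and their ring bonds stand as drawn on both sides of the arrow.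

How many bonds are made and how many broken? One of each, as drawn. B4-H4 breaks. H4-C5 forms, a new bond to a carbon that carries no hydrogen in the reactant. C5-O6 drops to a single bond. B4-O6 is drawn as a single bond on both sides of the arrow.

What is new in the product? The formal charges are gone. B4 bears two methyl groups and O6, three bonds in all, and C5 bears the former H4, O6 and both cyclopropyl groups.

Geometries from B3LYP-D3(BJ)/def2-SVP; on them electronic energies in the gas phase, barriers from the reactant at its lowest located minimum. This step's barrier is 15.6 kcal/mol at B3LYP-D3(BJ)/def2-SVP and 14.4 kcal/mol at ωB97M-V/def2-TZVP: it moves by -1.2 kcal/mol. The class's own record, 30 steps computed alike: a median move of -1.6 kcal/mol, eight of ten from -2.8 kcal/mol to -0.9 kcal/mol: this step lies inside that span. For a next step of this class computed alike: add the class's median to the barrier at B3LYP-D3(BJ)/def2-SVP and allow for 1.2 kcal/mol: so near the sum came to the barrier at ωB97M-V/def2-TZVP in eight of ten or more of these steps. This step's own sum, 14.0 kcal/mol, misses its barrier at ωB97M-V/def2-TZVP by 0.4 kcal/mol: within the allowance.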